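In `C[CH2:7][OH:9]`, C7 carries a methyl group, H7 and O9, and O9 carries H9. In `CC(C)(c1ccco1)[CH:4]=[O:3]`, the aldehyde carbon C4 is double-bonded to O3 and sits next to a quaternary carbon that bears two methyl groups and a furan ring. Neither molecule carries a formal charge.

The whole step as drawn: `C[CH2:7][OH:9].CC(C)(c1ccco1)[CH:4]=[O:3]>>C[CH:7]=[O:9].CC(C)(c1ccco1)[CH2:4][OH:3]`. Reading across the arrow, H7 goes from C7 to C4, and H9 goes from O9 to O3. So H7-C7 and O9-H9 break, while H7-C4 and H9-O3 form: two bonds break and two form. C7-O9 rises to a double bond, and C4-O3 drops to a single bond. The step drawn here, read from left to right, is an uncatalysed transfer of two hydrogens from an alcohol to a carbonyl group.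

The saddle point and the minima on both sides were optimised at B3LYP-D3(BJ)/def2-SVP in gas phase. Every other level here is a single point on those structures. How high is the barrier at the level of the geometry? What does each of the other two levels give for the barrier and for the reaction energy, and how large is each shift?

Energies are given in electronic energy at B3LYP-D3(BJ)/def2-SVP in the gas phase and a barrier is counted from the separated molecules, unless something else is named. Start with the level that the geometry comes from. The calculation gives a barrier of 17.0 kcal/mol above the separated molecules, in electronic energy at B3LYP-D3(BJ)/def2-SVP in the gas phase. For the step as a whole, it has a reaction energy that comes to -2.8 kcal/mol between the separate, relaxed molecules of the two sides, in electronic energy at B3LYP-D3(BJ)/def2-SVP in the gas phase.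

Next in line is the level that keeps the functional of the geometry and swaps the basis set. Its single point shows a barrier of 20.4 kcal/mol above the separated molecules, in electronic energy at B3LYP-D3(BJ)/6-31G(d)//B3LYP-D3(BJ)/def2-SVP in the gas phase. For the step as a whole, this single point has a reaction energy that comes to -2.5 kcal/mol between the separate, relaxed molecules of the two sides, in electronic energy at B3LYP-D3(BJ)/6-31G(d)//B3LYP-D3(BJ)/def2-SVP in the gas phase. Set against B3LYP-D3(BJ)/def2-SVP, B3LYP-D3(BJ)/6-31G(d)//B3LYP-D3(BJ)/def2-SVP raises the barrier, counted from the separated molecules, by 3.4 kcal/mol; both barriers are in electronic energy in the gas phase.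

The remaining level changes functional and basis set at once. Its single point shows a barrier of 24.8 kcal/mol above the separated molecules, in electronic energy at ωB97X-D/6-311+G(d,p)//B3LYP-D3(BJ)/def2-SVP in the gas phase. For the step as a whole, this one has a reaction energy that comes to -2.1 kcal/mol between the separate, relaxed molecules of the two sides, in electronic energy at ωB97X-D/6-311+G(d,p)//B3LYP-D3(BJ)/def2-SVP in the gas phase. Set against B3LYP-D3(BJ)/def2-SVP, ωB97X-D/6-311+G(d,p)//B3LYP-D3(BJ)/def2-SVP raises the barrier, counted from the separated molecules, by 7.8 kcal/mol; both barriers are in electronic energy in the gas phase.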